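`[BH3-:6][NH3+:1].C[C:8](C)=[N:3]c1ccncc1`

Start with the reacting atoms, as drawn: in the imine, C8 carries two methyl groups and N3 carries a pyridine ring, attached through the ring carbon para to the ring nitrogen; in the other molecule, B6 and N1 each hold three hydrogens, with H6 among those on B6 and H1 among those on N1. The whole step as drawn: `[BH3-:6][NH3+:1].C[C:8](C)=[N:3]c1ccncc1>>[BH2:6][NH2:1].C[CH:8](C)[NH:3]c1ccncc1`. As drawn, from left to right, this step is a transfer of two hydrogens from an amine borane to an imine.

On the left stand the imine and the amine borane, which has a formal minus charge on B6 and a formal plus charge on N1. On the right stand two molecules with no formal charges. One is the boron-nitrogen molecule, with two hydrogens on B6 and two on N1. The other is the amine, whose N3 bears an isopropyl group, the pyridine ring and the former H1. Two bonds are new on the product side, H6-C8 and H1-N3. Two are gone, B6-H6 and H1-N1. H6 passes from boron to carbon, and H1 passes from one nitrogen to the other. C8-N3 drops to a single bond. C8 ends up with four single bonds, to the former H6, N3 and the two methyl carbons.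

Each reaction energy is taken between the separate, relaxed molecules of the two sides; all energies are electronic energies in the gas phase; one set of geometries, optimised at B3LYP-D3(BJ)/def2-SVP, serves both levels. At B3LYP-D3(BJ)/def2-SVP this step's reaction energy is -30.7 kcal/mol; at B3LYP-D3(BJ)/def2-TZVP it is -28.9 kcal/mol; that is a shift of +1.8 kcal/mol. For this class (127 counted steps), the median shift is +1.1 kcal/mol, with eight of ten between +0.5 kcal/mol and +1.8 kcal/mol; among those counted, this step lies at the upper end of that span. As to a further step of the class, the class's rule gives its reaction energy at B3LYP-D3(BJ)/def2-TZVP as the one at B3LYP-D3(BJ)/def2-SVP plus 1.1 kcal/mol, with a margin of 0.7 kcal/mol, that span's farthest reach from its median; what the margin covers is the shift's spread among the counted steps, not the error of either level. For this step the rule yields -30.7 kcal/mol plus 1.1 kcal/mol, that is -29.6 kcal/mol, against -28.9 kcal/mol at B3LYP-D3(BJ)/def2-TZVP, 0.7 kcal/mol away, inside the margin.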